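On seeing the structures, the forecaster thought of a cycloaddition of a three-atom dipole to a ring alkene. The whole change is `C=C[C:1]#[N+:2][O-:4].C=CCN1C(=O)[CH:8]=[CH:9]C1=O>>C=CCN1C(=O)[C@H:8]2[C:1](C=C)=[N:2][O:4][C@H:9]2C1=O`. As drawn, C1-C8 forms and O4-C9 forms, so a new five-membered ring is fused to the imide ring of the product `C=CCN1C(=O)[C@H:8]2[C:1](C=C)=[N:2][O:4][C@H:9]2C1=O`. To fix the names, partner A is `C=C[C:1]#[N+:2][O-:4]`, which bears C1, N2 and O4, and partner B is `C=CCN1C(=O)[CH:8]=[CH:9]C1=O`, which bears C8 and C9.

How high would the climb be? The forecaster reasoned that the vinyl group next to C1 should take a little reactivity from the dipole. It reasoned that the two carbonyl groups beside C8 and C9 should make the alkene a very willing partner. From these two thoughts it expected a barrier of the kind that it thought usual for such additions when counted from a complex.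

What would the geometry look like? The forecaster mistook C1 for the nucleophilic end of the dipole, which in a nitrile oxide is the oxygen, and it pictured the alkene carbons as electrophilic. It therefore expected the carbon-carbon contact to be the tighter one, and it expected the carbon-oxygen contact to be longer.

Where on the path would the saddle point lie? The forecaster argued that two sigma bonds would be bought with two pi bonds and that much energy should be set free. It concluded that the transition state should come early.

Now the calculation, beginning with the geometry. The reacting atoms form a ring of five atoms at the saddle point, which has a single imaginary frequency of 409i cm-1. For the carbon-carbon contact the optimised structure has a C1-C8 distance of 2.19 Å at the transition state, against a C1-C8 distance of 1.52 Å at the product end of the path. On this length, the blind forecast of 2.20 Å for C1-C8 at the transition state is 0.01 Å longer than the calculated value and counts as a hit.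

The other contact comes next. The same structure shows an O4-C9 distance of 2.27 Å, and the finished ring has an O4-C9 distance of 1.44 Å at the product end of the path. The blind forecast of 2.45 Å for O4-C9 at the transition state is 0.18 Å longer than the calculated value.

How far have the bonds changed at that point? A word on the measures: charges are IAO charges and bond orders are Wiberg bond orders in the IAO basis, at B3LYP-D3(BJ)/def2-SVP. By these measures C1-C8 has made 31% of its change in bond order at the transition state, and O4-C9 has made 24% of its change in bond order. The alkene bond appears as C8-C9 with a bond order of 1.55. In short, on average the two forming bonds stand at 28% of their change in bond order. As for the place of the saddle point on the path, the blind forecast that the transition state would be early holds: the transition state is early.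

What does each partner pay to reach this geometry? The convention comes before any energy: barriers are counted from the complex of the two partners; unless something else is named they are given in electronic energy, in the gas phase, at ωB97M-V/def2-TZVP//B3LYP-D3(BJ)/def2-SVP. Splitting the energy at the saddle point into its parts, the 17.5 kcal/mol of electronic energy to distort partner A, the 4.9 kcal/mol of electronic energy to distort partner B and the electronic interaction energy of -21.1 kcal/mol between them add up to the barrier of 1.3 kcal/mol in electronic energy above the separated molecules at B3LYP-D3(BJ)/def2-SVP in the gas phase.

How much energy is set free? Between the two ends of the path the computation finds a reaction energy in electronic energy between the minima at the two ends of the path at ωB97M-V/def2-TZVP//B3LYP-D3(BJ)/def2-SVP in the gas phase that comes to -43.5 kcal/mol.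

How high, finally, is the barrier? With the geometries kept fixed, the climb comes out as a barrier in electronic energy above the complex of the two partners at ωB97M-V/def2-TZVP//B3LYP-D3(BJ)/def2-SVP in the gas phase that comes to 14.6 kcal/mol. Set against that number, the blind forecast of 13.0 kcal/mol for the barrier in electronic energy above the complex of the two partners at ωB97M-V/def2-TZVP//B3LYP-D3(BJ)/def2-SVP in the gas phase lies 1.6 kcal/mol under the calculated value and counts as a hit.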